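Start with the groups at the reacting atoms, read off the drawing: `c1cc([C:2]([CH:5]=[C:9]=[O:10])=[O:4])ccn1.C[C:7](C(F)(F)F)=[O:1]>>C[C@:7]1(C(F)(F)F)[O:4][C:2](c2ccncc2)=[CH:5][C:9](=[O:10])[O:1]1`. The step drawn here, read from left to right, is a [4+2] cycloaddition of an alpha-oxoketene with a carbonyl compound to a 1,3-dioxin-4-one.

The ketene `c1cc([C:2]([CH:5]=[C:9]=[O:10])=[O:4])ccn1` has a chain of three carbons: C2, C5 and C9. C2 is a ketone carbon: it carries O4 as its carbonyl oxygen and a pyridine ring, attached through the ring carbon para to the nitrogen. C5 is the middle carbon of the chain and bears its one hydrogen. C9 is the ketene carbon, double-bonded to C5 on one side and to O10 on the other. As drawn, C2 and C5 are joined by a single bond. The other molecule, `C[C:7](C(F)(F)F)=[O:1]`, is a ketone: its carbonyl carbon C7 bears a methyl group and a trifluoromethyl group, and its carbonyl oxygen is O1.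

Two bonds form, O4-C7 and C9-O1: the oxygen of the ketene's ketone group bonds to the carbonyl carbon of the other molecule, and that molecule's oxygen bonds to the ketene carbon. O4-C2 drops to a single bond. C5-C9 drops to a single bond. C7-O1 drops to a single bond. C2-C5 rises to a double bond. No bond breaks.

The product `C[C@:7]1(C(F)(F)F)[O:4][C:2](c2ccncc2)=[CH:5][C:9](=[O:10])[O:1]1` has a new six-membered ring of C7, O4, C2, C5, C9 and O1. In it, C7 sits between two ring oxygens, still bears the methyl and trifluoromethyl groups, and is drawn with one configuration. C2 carries the pyridine ring on the new double bond, and C9 is a carbonyl carbon bearing O10.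

Both barriers are electronic energies in the gas phase, counted from the complex of the two partners, on geometries from B3LYP-D3(BJ)/def2-SVP. A complex of the two molecules lies 9.4 kcal/mol below them at B3LYP-D3(BJ)/def2-SVP, and the saddle point 4.3 kcal/mol below them: counted from the separated molecules the barrier would be negative, so the barriers here count from the complex. The depth of the complex is no sharp number here: in a double-zeta basis close partners borrow each other's basis functions, and that lowers both the complex and the transition state by a few kcal/mol against the separated molecules. From B3LYP-D3(BJ)/def2-SVP to ωB97M-V/def2-TZVP this step's barrier goes from 5.1 kcal/mol to 8.9 kcal/mol: by +3.8 kcal/mol. Among the 248 steps of its class computed alike the median move is +3.2 kcal/mol; between +2.1 kcal/mol and +3.8 kcal/mol lie eight of ten: this step lies at the upper edge of that span. What to allow for on a next step of this class computed alike: 1.1 kcal/mol around the barrier at B3LYP-D3(BJ)/def2-SVP with the class's median added, as in eight of ten or more of these steps. For this step the sum is 8.3 kcal/mol and the barrier at ωB97M-V/def2-TZVP 8.9 kcal/mol: 0.6 kcal/mol apart, within the allowance; taken as it is, the barrier at B3LYP-D3(BJ)/def2-SVP misses that at ωB97M-V/def2-TZVP by 3.8 kcal/mol; this step is one of the 248 steps counted.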